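Which bonds have to be made and which have to be broken to get from left to right in `CO[C:6](=[CH2:4])/[CH:1]=[CH:8]/COC/[CH:7]=[CH:9]/OC>>CO[C:6]1=[CH:1][C@@H:8]2COC[C@H:7]2[C@H:9](OC)[CH2:4]1`? You make two bonds, C4-C9 and C8-C7, and no bond breaks outright. The step drawn here, read from left to right, is an intramolecular Diels-Alder reaction.

What are you looking at on the left? The reactant, `[CH2:4]=[C:6](/[CH:1]=[CH:8]/COC/[CH:7]=[CH:9]/OC)OC`, is one open chain with no ring anywhere in it. One end of the chain carries the diene, the four carbons C4, C6, C1 and C8. The other end carries the double bond between C7 and C9. Between these two parts lies a link of three atoms: a methylene group on C8, an ether oxygen, and a methylene group on C7. You are dealing with one molecule, and the diene and the double bond that meets it both belong to it.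

And on the right? The product, `CO[C:6]1=[CH:1][C@@H:8]2COC[C@H:7]2[C@H:9](OC)[CH2:4]1`, has two rings, and they share the new bond C8-C7. Count round one ring: C4, C6, C1, C8, C7, C9 and back to C4, a ring of six carbons. Count round the other: C8, a methylene carbon, the oxygen, the second methylene carbon and C7, a ring of five atoms.

Now take the bonds that change their order. C4-C6 drops to a single bond. C1-C8 drops to a single bond. C9-C7 drops to a single bond. C6-C1 rises to a double bond, and that is the one carbon-carbon double bond you find in the product.

What sits on the reacting atoms? C6, an inner carbon of the diene, bears a methoxy group, and in the product that group stands on the new double bond. C9 bears the second methoxy group, and in the product this carbon is a saturated ring carbon bonded to C4. C4 starts as a terminal methylene group and ends as a methylene carbon in the ring, between C6 and C9. C1 bears one hydrogen and nothing else. C8 and C7 each bear one hydrogen and one end of the link, and they become the two carbons shared by the rings. In the product as drawn, C8, C7 and C9 are stereocentres.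

Where, on the path between these two structures, does the saddle point lie?

A bond's progress is the share made of its change in Wiberg bond order from end to end of the path; the energies, electronic, in the gas phase, at B3LYP-D3(BJ)/def2-SVP, count from the minimum at the reactant end of the path. This step's barrier is 28.9 kcal/mol and its reaction energy -24.2 kcal/mol. The saddle point has C4-C9 at 2.31 Å (bond order 0.35) and C8-C7 at 2.10 Å (bond order 0.41). On the mean the two forming bonds have come 39% of their way at the saddle point; the 166 steps of its class computed alike show a median of 35%, eight of ten between 33% and 38%: this step lies at the upper edge of that span, within a point of its end. These steps split at their median reaction energy, -36.3 kcal/mol: the more downhill half has its saddle points at a median of 34%, the other half at 37%: in this class the bonds have come less far at the saddle points of the more downhill steps; this step is of the less downhill half. From class to class: of the 87 classes computed alike, the third whose median reaction energies are the most downhill (-107.9 kcal/mol to -31.5 kcal/mol) has its classes' saddle points at a median of 27%, the middle third 39%, the third at the uphill end (-9.5 kcal/mol to +39.7 kcal/mol) 51%; this step's class, at -36.3 kcal/mol, is of the first third; for related steps textbooks know this direction, the more downhill the earlier the saddle point, as the Hammond postulate. In this step's class the bonds have come within 3 points of the class's median in eight of ten or more of the steps: so much to allow for on a next step of the class; less far the more downhill that next step is.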